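`CC[C:4]#[N+:2][N-:1]C.c1ccc([C:5]#[CH:9])nc1>>CC[c:4]1[n:2][n:1](C)[c:5](-c2ccccn2)[cH:9]1`

`CC[C:4]#[N+:2][N-:1]C.C[Si](C)(C)[C:5]#[CH:9]>>CC[c:4]1[n:2][n:1](C)[c:5]([Si](C)(C)C)[cH:9]1`

Taken from left to right as drawn, the one reaction is a 1,3-dipolar cycloaddition of a nitrile imine to an alkyne and so is the other.

Same in both: the nitrile imine on the left-hand side, with an ethyl group on C4, a triple bond from C4 to N2, a bond from N2 to N1 and a methyl group on N1, plus a formal positive charge on N2 and a formal negative charge on N1. Its partner in both is an alkyne with a triple bond from C5 to C9 and a hydrogen on C9. On the right-hand side of each stands one molecule, a ring running through C4, N2, N1, C5 and C9, with no formal charges. The two new bonds are C4-C9 and N1-C5, the same in both. The triple bond of C4-N2 is lost, and so is the triple bond of C9-C5; each pair of atoms stays bonded within the ring. The one changed group is the substituent on C5. In the 2-pyridyl member it is the 2-pyridyl group, joined through the ring carbon next to the pyridine nitrogen. In the trimethylsilyl member it is the trimethylsilyl group, joined through silicon. On both sides it sits directly on C5, an atom whose bonds change: an alkyne carbon on the left-hand side, the ring atom between N1 and C9 on the right-hand side.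

Either member's reaction energy is a difference between the separate, relaxed molecules of the two sides: right-hand side less left-hand side; the reaction energies compared are electronic ones, from the single level B3LYP-D3(BJ)/def2-SVP; two reaction energies within 1.0 kcal/mol of each other are too close to call; otherwise the more negative one is named as the lower; the structures of reactants and products were optimised once, in the gas phase, and both media use them.

For the reaction energy in the gas phase the calculation returns -115.6 kcal/mol for the 2-pyridyl member and -106.4 kcal/mol for the trimethylsilyl member, so that the 2-pyridyl member lies 9.2 kcal/mol lower.

The 2-pyridyl member has a reaction energy of -111.5 kcal/mol in a conductor-like polarizable continuum model of acetonitrile, the trimethylsilyl member one of -104.4 kcal/mol; the difference comes to 7.1 kcal/mol, and the lower value belongs to the 2-pyridyl member.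

The difference, the trimethylsilyl member's reaction energy less the 2-pyridyl member's, is what a formal exchange would cost or give: the trimethylsilyl member's reaction forwards together with the 2-pyridyl member's backwards.

Between the gas phase and the conductor-like model of acetonitrile the shifts in reaction energy are +4.1 kcal/mol for the 2-pyridyl member, +2.0 kcal/mol for the trimethylsilyl member; the difference between the two changes by 2.1 kcal/mol, from +9.2 kcal/mol to +7.1 kcal/mol.

In this class, where 114 pairs of 136 reactions are counted, signs aside, the median is 1.3 kcal/mol for a reaction energy's shift and 0.6 kcal/mol for a difference's change, and 1.2 kcal/mol bounds the change in eight pairs out of ten; for the 87 pairs that can be ranked in the gas phase, the ranking in the conductor-like model of acetonitrile is the same in 80, reversed in none and too close to call in 7; that count includes this pair.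

If the pair is a new one of this class, the difference in the gas phase serves as the estimate in the conductor-like model of acetonitrile, to within 1.2 kcal/mol eight times out of ten; the ranking is kept in 80 of 87 ranked pairs; the 0.6 kcal/mol of a difference compares with 1.3 kcal/mol for a reaction energy on its own: at least double; the counts compare one setting with the other and give no verdict on the continuum model.

Held against that rule, this pair's difference changes by 2.1 kcal/mol, outside the rule's 1.2 kcal/mol; and the 2-pyridyl member keeps the lower reaction energy from the gas phase to the conductor-like model of acetonitrile.

How often such an estimate holds was counted on some computed cases of the class; for further cases it may hold less often.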